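Which bonds does the step `Cl[C:4]#[N+:1][O-:2].CC(=O)O[C:5]1=[CH:8]CCCC1>>CC(=O)O[C@:5]12CCCC[C@H:8]1[O:2][N:1]=[C:4]2Cl` make and break, and what stands on each side of it? C4-C5 and O2-C8 have to be made, and the drawing breaks no bond outright. C5-C8 drops to a single bond, and C4-N1 is drawn triple on the left and double on the right. As drawn, from left to right, this step is a 1,3-dipolar cycloaddition of a nitrile oxide to an alkene. The nitrile oxide `[O-:2][N+:1]#[C:4]Cl` is a chain in which C4 carries chlorine and is joined to N1, which bears a formal positive charge; N1 is joined in turn to O2, which bears a formal negative charge. The alkene `CC(=O)O[C:5]1=[CH:8]CCCC1` is a six-membered carbocycle with C5-C8 as the ring's double bond and four methylene groups completing the ring. C5 carries the acetate group through its oxygen, and C8 carries one hydrogen. The product `CC(=O)O[C@:5]12CCCC[C@H:8]1[O:2][N:1]=[C:4]2Cl` is a single molecule with two rings sharing C5-C8: the six-membered carbocycle and a five-membered ring of C4, C5, C8, O2 and N1. N1 and O2 carry no formal charge there, and the drawing gives C5 and C8 defined configurations. A reaction energy is the difference between the separate, relaxed molecules of the two sides; the geometries come from B3LYP-D3(BJ)/def2-SVP and stay the same at both levels; the comparison is of electronic energies in the gas phase. At B3LYP/def2-SVP this step's reaction energy is -43.3 kcal/mol; at B3LYP-D3(BJ)/def2-SVP it is -52.7 kcal/mol: the reaction energy shifts by -9.4 kcal/mol. In this class, with 1,539 steps counted, the median shift is -7.3 kcal/mol and eight of ten fall between -8.8 kcal/mol and -5.9 kcal/mol; among those counted, this step lies under that span. With a further step of this class in hand, take 7.3 kcal/mol off the value at B3LYP/def2-SVP, and the result estimates that step's reaction energy at B3LYP-D3(BJ)/def2-SVP, with a margin of 1.5 kcal/mol, that span's farthest reach from its median; the margin is on the shift between the two levels alone, not on how accurate either level is. This step by the rule: -43.3 kcal/mol less 7.3 kcal/mol comes to -50.6 kcal/mol; at B3LYP-D3(BJ)/def2-SVP the calculation gives -52.7 kcal/mol, a gap of 2.1 kcal/mol, outside the margin. This step's reaction energy is better taken from ωB97M-V/def2-TZVP, which on the same geometries gives -60.0 kcal/mol.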